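Which bonds have to be made and broken in `O=[C:7]([N:8]=[N+:1]=[N-:6])[CH2:9]Oc1ccccc1>>[N:6]#[N:1].O=[C:7]=[N:8][CH2:9]Oc1ccccc1`, how far does the barrier of this step move between two kinds of calculation, and what is to be allowed for on a next step of its class?

As drawn, from left to right, this step is a Curtius rearrangement.

One bond has to be made, C9-N8, and two have to be broken, C9-C7 and N8-N1. The reactant is an acyl azide. Its carbonyl carbon C7 bears three neighbours: the carbonyl oxygen, the azide nitrogen N8 and the methylene carbon C9. C9 carries two hydrogens and the ether oxygen of a phenoxy group, and that oxygen links it to an unsubstituted benzene ring. The ring and the ether oxygen carry no labels, and no bond of theirs stands among the bonds that change. The azide chain runs from N8 through N1 to N6. N8 is singly bonded to C7 and doubly bonded to N1; N1 has the formal positive charge, and N6, doubly bonded to N1, has the formal negative charge.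

C9 leaves C7 and becomes bonded to N8, the atom next to C7 in the chain. C7 and N8 stay bonded to each other, and C7-N8 rises to a double bond. N8-N1 breaks, and N1-N6 rises to a triple bond. N1 and N6 depart as dinitrogen, a separate molecule. The other product is an isocyanate: C7 now bears two double bonds, one to oxygen and one to N8, and N8 bears C9. Neither product has a formal charge.

Electronic energies in the gas phase, barriers from the reactant at its lowest located minimum; both levels on geometries from B3LYP-D3(BJ)/def2-SVP.

Between B3LYP-D3(BJ)/def2-SVP and ωB97M-V/def2-TZVP this step's barrier moves by -6.4 kcal/mol: from 36.0 kcal/mol to 29.6 kcal/mol.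

For that change the class's median is -8.0 kcal/mol over 203 steps computed alike; eight of ten lie between -9.1 kcal/mol and -7.2 kcal/mol; this step lies over the upper end of that span.

Add the class's median to a barrier at B3LYP-D3(BJ)/def2-SVP: in eight of ten or more of these steps the sum lay within 1.1 kcal/mol of the barrier at ωB97M-V/def2-TZVP; on a next step of the class allow for as much.

For this step the sum did not come within the allowance: 28.0 kcal/mol, 1.6 kcal/mol from its barrier at ωB97M-V/def2-TZVP.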